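Look at the groups on the reacting atoms in `CC(=O)[N-:8]/[N+:5](C)=[N:1]/C.C1CC1[C:3]#[CH:2]>>CC(=O)[N:8]1[N:5](C)[N:1](C)[C:3](C2CC2)=[CH:2]1`: an acetyl group sits on N8, methyl groups sit on N5 and N1, a cyclopropyl ring sits on C3, and C2 carries a hydrogen.

The step drawn here, read from left to right, is a 1,3-dipolar cycloaddition of an azimine to an alkyne.

The left-hand molecule, `C/[N:1]=[N+:5](\C)[N-:8]C(C)=O`, has an open chain of three nitrogens, N8, N5 and N1, with a formal minus charge on N8, a formal plus charge on N5 and a double bond from N5 to N1. Its partner, `[CH:2]#[C:3]C1CC1`, has a triple bond between C3 and C2 at the end of the molecule. On the right stands a single molecule, `CC(=O)[N:8]1[CH:2]=[C:3](C2CC2)[N:1](C)[N:5]1C`, built around a five-membered ring of three nitrogens and two carbons, and it carries no formal charges. Two bonds form: N1-C3 and N8-C2. None breaks as drawn. N1-N5 drops to a single bond, and C3-C2, triple on the left, is a double bond on the right. The drawing joins the carbon bearing the cyclopropyl ring to the end nitrogen bearing a methyl group, and the carbon bearing the hydrogen to the end nitrogen bearing the acetyl group.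

All energies are electronic energies in the gas phase; one set of geometries, optimised at B3LYP-D3(BJ)/def2-SVP, serves both levels; by reaction energy is meant the difference between the separate, relaxed molecules of the two sides.

This step's reaction energy reads -67.2 kcal/mol at B3LYP-D3(BJ)/def2-SVP and -57.5 kcal/mol at B3LYP-D3(BJ)/def2-TZVP: a shift of +9.7 kcal/mol.

Over 413 counted steps of this class, the shift has a median of +9.5 kcal/mol, eight of ten from +7.8 kcal/mol to +11.4 kcal/mol; this step, one of those counted, lies inside that span.

For a further step of this class, its reaction energy at B3LYP-D3(BJ)/def2-SVP plus 9.5 kcal/mol stands for the one at B3LYP-D3(BJ)/def2-TZVP, give or take 1.9 kcal/mol, as far as that span reaches from the median; it is the shift's spread that the margin measures: how near either level comes to the true value is another matter.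

This step by the rule: -67.2 kcal/mol plus 9.5 kcal/mol comes to -57.7 kcal/mol; at B3LYP-D3(BJ)/def2-TZVP the calculation gives -57.5 kcal/mol, 0.2 kcal/mol away, inside the margin.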